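Two bonds have to be made in `COC(=O)[C:9]#[N+:3][S-:2].Fc1cc(F)cc([C:7]#[N:6])c1>>COC(=O)[c:9]1[n:3][s:2][c:7](-c2cc(F)cc(F)c2)[n:6]1`: C9-N6 and S2-C7. As drawn, none has to be broken outright, yet C9-N3 and N6-C7 are triple bonds on the left and ring bonds on the right. The product is a five-membered ring of C9, N3, S2, C7 and N6, with the ester group on C9 and the aryl ring with its two fluorine atoms on C7.

As drawn, from left to right, this step is a 1,3-dipolar cycloaddition of a nitrile sulfide to a cyano group.

What has to be known before any number is read? First, the level at which the structures were found. The saddle point and the minima on both sides were optimised at B3LYP-D3(BJ)/def2-SVP, and every other level here is a single point on those geometries. Two questions stand open. How high is the barrier at each level? How far does each value lie from the one at the geometry's own level? The setting, unless another is named: electronic energy, B3LYP-D3(BJ)/def2-SVP, the gas phase, with a barrier measured from the separated molecules.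

A sceptic asks for the differences before the values, and takes the levels one at a time. What does the first of the other levels do? Going from B3LYP-D3(BJ)/def2-SVP to B3LYP/6-31G(d)//B3LYP-D3(BJ)/def2-SVP, in electronic energy in the gas phase, raises the barrier, counted from the separated molecules, by 6.9 kcal/mol. The next level keeps that basis set and carries the dispersion term. What happens to the number there? Going from B3LYP-D3(BJ)/def2-SVP to B3LYP-D3(BJ)/6-31G(d)//B3LYP-D3(BJ)/def2-SVP, in electronic energy in the gas phase, moves the barrier, counted from the separated molecules, by 0.5 kcal/mol: the two values count as about the same. Now both the functional and the basis set are exchanged. Where does that leave the barrier? Going from B3LYP-D3(BJ)/def2-SVP to M06-2X/6-311+G(d,p)//B3LYP-D3(BJ)/def2-SVP, in electronic energy in the gas phase, raises the barrier, counted from the separated molecules, by 4.7 kcal/mol. Two levels remain, and they share a functional. What does the first of them do? Going from B3LYP-D3(BJ)/def2-SVP to ωB97X-D/6-311+G(d,p)//B3LYP-D3(BJ)/def2-SVP, in electronic energy in the gas phase, raises the barrier, counted from the separated molecules, by 5.7 kcal/mol. And the second, which keeps the basis set of the geometry's own level? Going from B3LYP-D3(BJ)/def2-SVP to ωB97X-D/def2-SVP//B3LYP-D3(BJ)/def2-SVP, in electronic energy in the gas phase, raises the barrier, counted from the separated molecules, by 3.4 kcal/mol.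

Those are differences. What are the values themselves? Taken level by level, one set of structures, the saddle point and the minima on both sides as optimised at B3LYP-D3(BJ)/def2-SVP, gives a barrier in electronic energy above the separated molecules in the gas phase of 4.6 kcal/mol at B3LYP-D3(BJ)/def2-SVP, 11.5 kcal/mol at B3LYP/6-31G(d), 5.1 kcal/mol at B3LYP-D3(BJ)/6-31G(d), 9.3 kcal/mol at M06-2X/6-311+G(d,p), 10.3 kcal/mol at ωB97X-D/6-311+G(d,p) and 8.0 kcal/mol at ωB97X-D/def2-SVP.

Now the reaction energies, which compare the two ends of the step, with the same question put to each level. How far apart do the two sides lie? The geometry's own level brings a reaction energy of -55.5 kcal/mol in electronic energy between the separate, relaxed molecules of the two sides at B3LYP-D3(BJ)/def2-SVP in the gas phase. Next stand a reaction energy of -47.9 kcal/mol in electronic energy between the separate, relaxed molecules of the two sides at B3LYP/6-31G(d)//B3LYP-D3(BJ)/def2-SVP in the gas phase and a reaction energy of -54.8 kcal/mol in electronic energy between the separate, relaxed molecules of the two sides at B3LYP-D3(BJ)/6-31G(d)//B3LYP-D3(BJ)/def2-SVP in the gas phase. Then comes a reaction energy of -56.4 kcal/mol in electronic energy between the separate, relaxed molecules of the two sides at M06-2X/6-311+G(d,p)//B3LYP-D3(BJ)/def2-SVP in the gas phase. The remaining two are a reaction energy of -57.5 kcal/mol in electronic energy between the separate, relaxed molecules of the two sides at ωB97X-D/6-311+G(d,p)//B3LYP-D3(BJ)/def2-SVP in the gas phase and a reaction energy of -61.9 kcal/mol in electronic energy between the separate, relaxed molecules of the two sides at ωB97X-D/def2-SVP//B3LYP-D3(BJ)/def2-SVP in the gas phase.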